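`O=c1o[cH:8][cH:3][cH:2][cH:4]1.C1CC1[CH:9]=[CH2:5]>>O=C1O[C@@H:8]2[CH:3]=[CH:2][C@H:4]1[C@@H:9](C1CC1)[CH2:5]2`

`O=c1o[cH:8][cH:3][cH:2][cH:4]1.COC[CH:9]=[CH2:5]>>COC[C@@H:9]1[C@H:4]2C(=O)O[C@H:8]([CH:3]=[CH:2]2)[CH2:5]1`

Read from left to right, both reactions drawn here are of one class: each is a Diels-Alder reaction of a 2-pyrone with an alkene.

The single change between the two structures is the group on C9: a cyclopropyl ring in the cyclopropyl member, a methoxymethyl chain in the methoxymethyl member. C9 is one of the two alkene carbons and gains a bond in the reaction. The group therefore sits directly on a reacting atom. The cyclopropyl group is attached through a ring carbon, the methoxymethyl group through its methylene carbon, with its oxygen on the next atom along. The other alkene carbon, C5, is a plain methylene end in both members.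

The second molecule is the same in both: a pyrone, a six-membered ring with one ring oxygen and a carbonyl carbon beside it. C8 is bonded to the ring oxygen, and C4 to the carbonyl carbon. The four carbons C8, C3, C2 and C4 make up the diene.

Two bonds form, C4-C9 and C8-C5, and none breaks. C4-C2 and C3-C8 drop to single bonds, C2-C3 rises to a double bond, and C9-C5 drops to a single bond.

Each product is a bridged lactone. Its bridgeheads, C4 and C8, are joined by three two-atom bridges: C2-C3, the ester carbonyl and oxygen, and C9-C5.

Two barriers that lie 1.0 kcal/mol or less apart count as too close to call; the zero of both barriers is the separated molecules; all barriers here are electronic energies in the gas phase; the energies at both levels rest on the geometries optimised at B3LYP-D3(BJ)/def2-SVP.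

The barriers at B3LYP/def2-SVP are 26.3 kcal/mol for the cyclopropyl member and 25.7 kcal/mol for the methoxymethyl member; the gap, 0.6 kcal/mol, is too close to call.

At B3LYP-D3(BJ)/def2-SVP, the cyclopropyl member has a barrier of 16.4 kcal/mol and the methoxymethyl member one of 15.0 kcal/mol; the gap is 1.4 kcal/mol, and the lower barrier is the methoxymethyl member's.

Between B3LYP/def2-SVP and B3LYP-D3(BJ)/def2-SVP the two barriers move by -9.9 kcal/mol (the cyclopropyl member) and -10.7 kcal/mol (the methoxymethyl member); the gap, the methoxymethyl member's barrier less the cyclopropyl member's, goes from -0.6 kcal/mol to -1.4 kcal/mol: a move of 0.8 kcal/mol.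

Among 183 counted pairs that 132 reactions of the class form, the sizes of the moves have these medians: 11.0 kcal/mol for a barrier, 0.8 kcal/mol for a gap; for eight of ten gaps the move is 1.4 kcal/mol or less; among the 125 pairs with a called gap at B3LYP/def2-SVP the order is the same at B3LYP-D3(BJ)/def2-SVP for 110, the other way round for 1 and too close to call for 14; this pair is one of those counted.

Turning to a further pair of the class, carry the gap over from B3LYP/def2-SVP to B3LYP-D3(BJ)/def2-SVP unchanged and allow 1.4 kcal/mol, which covers eight cases of ten; a single barrier is another matter: its median move, 11.0 kcal/mol, is at least twice the gap's, 0.8 kcal/mol; how true either level is lies outside these numbers.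

With 0.8 kcal/mol, the move of this pair's gap lies within the allowance of 1.4 kcal/mol; and an order that cannot be called at B3LYP/def2-SVP is called at B3LYP-D3(BJ)/def2-SVP: the lower barrier is the methoxymethyl member's.

How often such an estimate holds was counted on some computed cases of the class; for further cases it may hold less often.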